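`C=[C:2]([O:3]C)/[CH:9]=[CH:1]\N`

Student: What does an amino group on C9 in place of hydrogen do to the barrier of this methoxy shift, and what does it do to the transition state?

Tutor: Look at the ring of four atoms in which the bonds change: C1, C9, C2 and O3. In the reactant of the hydrogen member, `C=[C:2]([O:3]C)/[CH:9]=[CH:1]\N`, the methoxy oxygen O3 sits on C2, and C2 is joined to C1 through C9. In the product, `C=[C:2]=[CH:9][C@@H:1](N)[O:3]C`, O3 sits on C1. Between these two pictures C1-O3 forms and C2-O3 breaks. C9-C1 drops to a single bond, and C2-C9 rises to a double bond, which gives an allene. The amino member, `C=[C:2]([O:3]C)/[C:9](N)=[CH:1]\N` going to `C=[C:2]=[C:9](N)[CH:1](N)[O:3]C`, has the same four atoms and the same four changing bonds.

The one change is the group on C9. C9 bonds to O3 in neither picture. It is the ring atom between C1 and C2, next to both carbons that exchange the oxygen, and it belongs to the two carbon-carbon bonds whose order changes.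

That leaves several things open. How high is the barrier in each member? Which of the two bonds to O3 has come further at the saddle point? What charge sits on C1 and on C2 there? Where does each step finish in energy?

A word on the energies: energies are given in electronic energy at B3LYP-D3/TZVP in the gas phase, unless something else is named, and a barrier is counted from the reactant as the data set optimised it on its own. The energies are the RGD1 data set's own, at B3LYP-D3/TZVP; the set assigned each saddle point to its reaction with a trained classifier and reports no path followed from any of them at a DFT level; bond orders and charges are ours, at B3LYP-D3(BJ)/def2-SVP on the data set's geometries. For the barrier, the calculation gives that the barrier in electronic energy at B3LYP-D3/TZVP in the gas phase (above the reactant as the data set optimised it on its own) of the amino member and that of the hydrogen member lie 0.1 kcal/mol apart, which counts as about the same.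

Now the two transition states, for which bond orders are Wiberg bond orders in the IAO basis and charges are IAO charges, at B3LYP-D3(BJ)/def2-SVP on the data set's geometries. The bond to ask about is the breaking one, C2-O3, set against the forming one, C1-O3. The calculation finds that C2-O3 is further along than C1-O3 at the transition state of the hydrogen member. Likewise, at the transition state of the amino member, C2-O3 is further along than C1-O3. As for its position, the transition state is central in both members. Beyond that, the two members are about the same in the mean share of their change in bond order that the two forming and breaking bonds have made, the charge on O3 and the synchronicity, all at the transition state.

Next come the two carbons beside C9. On the carbon that receives the oxygen, the charge on C1 at the transition state of the hydrogen member, 0.14 e, is more positive than that at the transition state of the amino member, 0.11 e. On the carbon that gives it up, the calculation has C2 with a charge of 0.16 e at the transition state of the hydrogen member, and C2 with a charge of 0.14 e at the transition state of the amino member.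

What remains is the product side, where the reaction energy in electronic energy at B3LYP-D3/TZVP in the gas phase (between the molecules of the two sides, each as the data set optimised it on its own) for the hydrogen member, 23.8 kcal/mol, is higher than that for the amino member, 16.6 kcal/mol.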